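In `C1CC1[N+:5](=[CH2:3])[O-:6].COC[N:1]=[CH2:9]>>COC[N:1]1[CH2:3][N:5](C2CC2)[O:6][CH2:9]1`, a cyclopropyl group sits on N5 and a methoxymethyl group sits on N1, while the two reacting carbons, C3 and C9, are methylene ends that bear two hydrogens each. As drawn, from left to right, this step is a 1,3-dipolar cycloaddition of a nitrone to an imine. The nitrone `[CH2:3]=[N+:5]([O-:6])C1CC1` has a formal positive charge on N5 and a formal negative charge on O6. N5 carries three groups: C3 by a double bond, O6 by a single bond, and a carbon of the three-membered ring by a single bond. The imine `[CH2:9]=[N:1]COC` is neutral as drawn. Its N1 is double-bonded to C9 and single-bonded to a methylene carbon, and that carbon is linked to the oxygen of a methoxy group. The reacting atoms of the nitrone are thus C3 and O6, at the two ends of a three-atom unit with N5 in the middle, and those of the imine are N1 and C9. Two bonds form between the molecules. C3-N1 joins the methylene carbon of the nitrone to the imine nitrogen, and O6-C9 joins the nitrone oxygen to the imine carbon. C3-N5 drops to a single bond, and N1-C9 drops to a single bond. At the saddle point the five reacting atoms form a ring, and the transition state is endo. The product `COC[N:1]1[CH2:9][O:6][N:5](C2CC2)[CH2:3]1` holds a new five-membered ring, running N1, C3, N5, O6, C9 and back to N1, and it carries no formal charges; N1 bears the methoxymethyl group and N5 the cyclopropyl group. Both barriers are electronic energies in the gas phase, counted from the separated molecules, on geometries from B3LYP-D3(BJ)/def2-SVP. 4.4 kcal/mol at B3LYP-D3(BJ)/def2-SVP, 9.1 kcal/mol at B3LYP-D3(BJ)/def2-TZVP: this step's barrier moves by +4.7 kcal/mol between the two. That move has a median of +5.0 kcal/mol in its class (47 steps computed alike) and runs from +4.0 kcal/mol to +6.0 kcal/mol in eight of ten: this step lies inside that span. The barrier at B3LYP-D3(BJ)/def2-SVP with the class's median added came within 1.0 kcal/mol of the barrier at B3LYP-D3(BJ)/def2-TZVP in eight of ten or more of these steps: allow for as much on a next step of the class. On this step itself 4.4 kcal/mol with the median added gives 9.4 kcal/mol, 0.3 kcal/mol from the 9.1 kcal/mol at B3LYP-D3(BJ)/def2-TZVP: within that allowance; with nothing added the two barriers lie 4.7 kcal/mol apart; this step is itself among the 47 steps counted.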